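`F[C:5][F:8].CC[C:9]#[C:1]C1CCC1`

An ethyl group sits on C9 and a cyclobutyl group on C1, the two carbons of the triple bond in the alkyne `CCC#CC1CCC1`, while two fluorine atoms sit on C5, the carbene carbon of `F[C]F`. Drawn with its labels, the reaction is `F[C:5][F:8].CC[C:9]#[C:1]C1CCC1>>CC[C:9]1=[C:1](C2CCC2)[C@:5]1(F)[F:8]`. The step drawn here, read from left to right, is an addition of a singlet carbene to an alkyne (a cyclopropene forms). The alkyne is internal: each of C9 and C1 has one carbon substituent and carries no hydrogen, and the two substituents differ. The atom next to C9 is the methylene carbon of the ethyl group, which ends in a methyl group. The atom next to C1 is the ring carbon of the cyclobutyl group that bears one hydrogen and has two ring methylene carbons as neighbours. The cyclobutyl group is a ring of four carbon atoms, and it appears unchanged in the product. C5 has two bonds as drawn, both to fluorine, and carries neither hydrogen nor a carbon group. Two bonds form in this step, C5-C9 and C5-C1, and C5 ends up joined to both alkyne carbons, with four bonds in all. The product `CC[C:9]1=[C:1](C2CCC2)[C:5]1(F)[F:8]` holds a three-membered ring of C5, C9 and C1. No bond is drawn as breaking: C9 and C1 stay joined, and the triple bond between them in the alkyne is a double bond in the ring. The ethyl group stays on C9, the cyclobutyl group stays on C1, and both fluorine atoms stay on C5, which in the product is the ring carbon with no carbon substituent. Every atom of the two starting molecules appears in the product, and no other species leaves the step. The two new bonds share the atom C5 and reach two carbons that carry different groups, so C5-C9 and C5-C1 are distinct bonds, one to the ethyl-bearing carbon and one to the cyclobutyl-bearing carbon. At B3LYP-D3(BJ)/def2-SVP in the gas phase: electronic energies, counted from the complex of the two partners; a bond's progress is the share made of its change in Wiberg bond order between the path's two ends. This step's barrier is 5.6 kcal/mol and its reaction energy -51.3 kcal/mol. The saddle point in numbers: C5-C9 1.97 Å (bond order 0.40) and C5-C1 2.47 Å (bond order 0.31). At the saddle point the two forming bonds have come 33% of their way on the mean; its class, 207 steps computed alike, has a median of 27%, with eight of ten from 20% to 36%: this step lies inside that span. These steps split at their median reaction energy, -55.8 kcal/mol: the more downhill half has its saddle points at a median of 25%, the other half at 32%: in this class the bonds have come less far at the saddle points of the more downhill steps; this step is of the less downhill half. Its class beside two others computed alike, in the order of their median reaction energies; each gives that median and the median of how far the bonds have come at the saddle points: this step's own class, 207 steps: -55.8 kcal/mol, 27%; 68 steps of the kind a 1,3-dipolar cycloaddition of a nitrone to a nitrile: -16.6 kcal/mol, 40%; 171 steps of the kind a 1,3-shift of a silyl group from carbon to oxygen: -7.8 kcal/mol, 54%. Eight of ten or more of the steps of this step's class keep within 9 points of its median; allow for as much on a next step of the class; less far the more downhill that next step is.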